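Which bonds change, and between which atoms, in the step `C[C@@:2]1([CH:5]=O)[CH:9]=[CH:8][CH:6]=[C:4]1Cl>>C[C:2]1=[C:4](Cl)[CH:6]=[CH:8][C@H:9]1[CH:5]=O`, read from left to right? C5-C9 has to form and C5-C2 has to break. As drawn, from left to right, this step is a [1,5]-sigmatropic shift of an acyl group around a cyclopentadiene ring.

The reactant is a cyclopentadiene whose five ring carbons are C2, C9, C8, C6 and C4. C2 is the one saturated ring carbon. It is a quaternary stereocentre, bonded in the ring to C9 and to C4, and it carries a methyl group and a formyl group, whose carbon is C5. C9-C8 and C6-C4 are the two ring double bonds, joined by the single bond C8-C6. C4 carries a chlorine atom, and C6, C8 and C9 each carry one hydrogen. C2 therefore has two different ring neighbours: C4 with its chlorine and C9 with its hydrogen.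

The formyl carbon C5 keeps its oxygen and its hydrogen through the step, and its partner in the ring changes from C2 to C9. The ring bonds change with it. C2-C4 rises to a double bond and C8-C6 rises to a double bond, while C9-C8 drops to a single bond and C6-C4 drops to a single bond. The methyl group, the chlorine atom and the carbon-oxygen double bond of the formyl group stand on no bond that changes.

The product is again a cyclopentadiene, now with C9 as its saturated ring carbon, a stereocentre bearing hydrogen and the formyl group. The new double bond C2-C4 joins the carbon bearing the methyl group to the carbon bearing chlorine.

Both barriers count from the reactant at its lowest located minimum, at B3LYP-D3(BJ)/def2-SVP in the gas phase, with geometries and harmonic frequencies of that level; in this class one molecule passes through the saddle point. Added here is the change in zero-point energy, the energy that a molecule's vibrations keep even at absolute zero. The barrier goes from 14.0 kcal/mol in electronic energy to 13.1 kcal/mol with zero-point energy: by -0.9 kcal/mol. 145 reactions counted for the class: a median correction of -1.0 kcal/mol, four in five between -1.5 kcal/mol and -0.8 kcal/mol. Taking 1.0 kcal/mol off the electronic barrier of each of these reactions gave the one with zero-point energy to within 0.5 kcal/mol in at least four cases in five: the margin to keep. What the median correction gives here, 13.0 kcal/mol, misses the computed 13.1 kcal/mol by 0.1 kcal/mol: inside the margin.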